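Two bonds have to be made in `COC(=O)[N-:5]/[N+:1](C)=[N:9]/C.CC(=O)[C:7]#[CH:6]>>COC(=O)[N:5]1[N:1](C)[N:9](C)[C:7](C(C)=O)=[CH:6]1`: N9-C7 forms and N5-C6 forms. Two others change in the same step: N9-N1 drops to a single bond and C7-C6 drops to a double bond.

Start with the partner `C/[N:9]=[N+:1](\C)[N-:5]C(=O)OC`, a chain of three nitrogens. N5, at one end, carries the methoxycarbonyl group and the formal negative charge. N1, the middle atom, carries a methyl group and the formal positive charge. N9, at the other end, carries a methyl group and is drawn with a double bond to N1. The other partner, `[CH:6]#[C:7]C(C)=O`, is a terminal alkyne with a ketone on it: C7 carries the acetyl group and C6 carries the lone hydrogen.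

Now look at the ends. N5 and N9 are the ends of the nitrogen chain, and C6 and C7 are the ends of the triple bond. The pairing as drawn puts N9, with its methyl group, on C7, the carbon with the acetyl group. It puts N5, with the methoxycarbonyl group, on the hydrogen-bearing C6.

The drawn product `COC(=O)[N:5]1[CH:6]=[C:7](C(C)=O)[N:9](C)[N:1]1C` has a ring of five atoms, running N5, N1, N9, C7, C6 and back to N5. Its formal charges are gone, and N1 now has three single bonds. All three ring nitrogens keep their substituents, and the two methyl groups stand on neighbouring nitrogens. The one double bond in the ring is C7-C6, with the acetyl group on one end and the hydrogen on the other. From a synthetic point of view the appeal is plain: every atom of both partners ends up in the product, with no leaving group and no by-product to remove.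

So what does it cost to make both bonds in the same step?

Energies are electronic, at B3LYP-D3(BJ)/def2-SVP; the barrier is counted from the complex of the two partners; each number in a solvent rests on single points at the gas-phase geometries and is set against the gas phase; 0.5 kcal/mol or less counts as about the same. The calculation gives this step a barrier of 8.7 kcal/mol in the gas phase. In acetonitrile the conductor-like model raises the barrier by 0.2 kcal/mol and SMD lowers it by 0.5 kcal/mol: both count as about the same as in the gas phase. In toluene the conductor-like model raises the barrier by 0.1 kcal/mol and SMD lowers it by 0.9 kcal/mol: the first counts as about the same as in the gas phase. Between the two solvents in the conductor-like model the barrier differs by 0.1 kcal/mol, which counts as about the same. The charges are IAO charges. The labelled atoms are N5, N1 and N9 of the nitrogen chain and C7 and C6 of the alkyne: at them N9-C7 and N5-C6 form, N9-N1 drops to a single bond and C7-C6 drops to a double bond. The labelled atoms bear 0.21 e less charge, whatever its sign, at the transition state than at the reactant end of the path. Of every 100 steps computed alike whose labelled atoms bear over 0.10 e less charge, signs aside, at the transition state, acetonitrile in the conductor-like model lowers the barrier in 31, leaves it about the same in 36 and raises it in 33: this step is one of the 36 with about the same barrier; in SMD acetonitrile leaves this step's barrier about the same.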